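Let us start with the ring, and you can trace it with a finger on the labelled structure `C/[C:6](=[C:4](/C)[CH2:3]O)[NH2:1]`. Begin at H1, step to N1, on to C6, across the double bond to C4, then to C3, out to H3, and from H3 back to H1. That makes six atoms, and all the bonds that change lie on this ring.

What does the drawing ask of each bond? The products are `[H]/[N:1]=[C:6](C)/[C:4](C)=[CH:3]/O` and `[H][H]`. H1-H3 forms, and that new bond is the whole of the hydrogen molecule. C3-H3 breaks. N1-H1 breaks. In the carbon and nitrogen part of the ring, C3-C4 rises to a double bond, C6-C4 drops to a single bond, and C6-N1 rises to a double bond. The hydroxyl group on C3 and the two methyl groups stay where they are.

So you have two hydrogens leaving from two different atoms and meeting each other. Three questions are open. Where on the path does the transition state lie? How high is it? And how do the three bonds to hydrogen stand against one another there?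

Two conventions, and then we walk. For everything on bond orders, charges are IAO charges and bond orders are Wiberg bond orders in the IAO basis. For the energies, the level is B3LYP-D3(BJ)/def2-SVP in the gas phase and the energies are given in electronic energy, unless something else is named; a barrier is counted from the minimum at the reactant end of the path.

Keep your eye on H3 and H1 and on the gap between them. On the way up you find this: 26% into the stretch of the path in which the bonds change, the electronic energy at B3LYP-D3(BJ)/def2-SVP in the gas phase stands at 70.4 kcal/mol above the minimum at the reactant end of the path; H1-H3 is 1.45 Å long (bond order 0.14), C3-H3 is 1.49 Å long (0.61), N1-H1 is 1.09 Å long (0.76).

Where is the top from here? In the calculation, the transition state lies at 39% of the stretch of the path in which the bonds change. Seen through the bonds themselves, judged by how far the bond changes have come, the transition state is central.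

Now the three bonds to hydrogen at that top. Taking the two that break, at the transition state, N1-H1 is less advanced than C3-H3. Set the carbon end against the new bond, and at the transition state, C3-H3 is further along than H1-H3. For the nitrogen end, N1-H1 and H1-H3 are about equally far along at the transition state. Does the path pause anywhere between these changes? The computed profile answers that the path has a single stage.

Next, look just beyond the top, again at the same three distances. Ask yourself what H3 is still attached to, and what H1 is. There, 48% into the stretch of the path in which the bonds change, the electronic energy at B3LYP-D3(BJ)/def2-SVP in the gas phase stands at 72.7 kcal/mol above the minimum at the reactant end of the path; H1-H3 is 1.01 Å long (bond order 0.53), C3-H3 is 1.78 Å long (0.23), N1-H1 is 1.33 Å long (0.40).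

That leaves the height. How much does it cost to push two hydrogens out through this ring? The path's own profile has a barrier in electronic energy above the minimum at the reactant end of the path at B3LYP-D3(BJ)/def2-SVP in the gas phase that comes to 75.5 kcal/mol. On the same geometries, the second method yields a barrier in electronic energy above the minimum at the reactant end of the path at ωB97M-V/def2-TZVP//B3LYP-D3(BJ)/def2-SVP in the gas phase that comes to 81.7 kcal/mol.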